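`C/[CH:5]=[C:4](/C)[CH:9](O)[OH:6]`

Both reactants carry a carbon with two hydroxy groups, C9, bonded to the alkene carbon C4, which also bears a methyl group. The far alkene carbon, C5, bears a methyl group and one further group, and that group is the single thing changed: hydrogen in `C/[CH:5]=[C:4](/C)[CH:9](O)[OH:6]`, hydroxy in `C/[C:5](O)=[C:4](/C)[CH:9](O)[OH:6]`. The drawn reaction of the hydrogen member is `C/[CH:5]=[C:4](/C)[CH:9](O)[OH:6]>>C[CH:5]([OH:6])/[C:4](C)=[CH:9]/O`. Between reactant and product C9-O6 breaks and C5-O6 forms. C5-C4 drops to a single bond and C4-C9 rises to a double bond. The four reacting atoms C5, C4, C9 and O6 make up a four-membered ring at the saddle point. The varied group thus sits directly on an atom that receives a new bond.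

The forecaster pictured a polarised saddle point, in which O6 would carry extra negative charge and the three carbons would take on the character of an allyl cation. The forecaster reasoned that positive charge on C5 should be supported only by alkyl groups in the hydrogen member. In the hydroxy member the oxygen lone pair on C5 was expected to donate into the developing deficiency. The forecaster judged that this donation would outweigh the cost of a fully substituted C5 with two oxygens. It therefore expected the hydroxy member to have the smaller barrier, by a moderate margin.

For the energies, the level is B3LYP-D3/TZVP in the gas phase and the energies are given in electronic energy, unless something else is named; a barrier is counted from the reactant as the data set optimised it on its own. The energies are the RGD1 data set's own, at B3LYP-D3/TZVP; the set assigned each saddle point to its reaction with a trained classifier and reports no path followed from any of them at a DFT level; bond orders and charges are ours, at B3LYP-D3(BJ)/def2-SVP on the data set's geometries. On which barrier stands where: the blind forecast that the hydroxy member would have the lower barrier holds: the barrier in electronic energy at B3LYP-D3/TZVP in the gas phase (above the reactant as the data set optimised it on its own) for the hydrogen member, 60.0 kcal/mol, is higher than that for the hydroxy member, 50.2 kcal/mol. On the size of the gap: the blind forecast of 4.0 kcal/mol for the gap by which the hydroxy member would lie below the other, both barriers taken in electronic energy at B3LYP-D3/TZVP in the gas phase (above the reactant as the data set optimised it on its own), came out 5.8 kcal/mol too small. The calculation gives the effect of the one change directly: the barrier in electronic energy at B3LYP-D3/TZVP in the gas phase (above the reactant as the data set optimised it on its own) of the hydroxy member lies 9.8 kcal/mol below that of the hydrogen member.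

The next question is what each saddle point looks like. The varied group stands on C5. The bond to ask about is C5-O6, and here C5-O6 at the transition state of the hydroxy member, 2.34 Å, is longer than that bond at the transition state of the hydrogen member, 2.29 Å. Within the hydrogen member, C5-O6 at the transition state of the hydrogen member, 2.29 Å, and C9-O6, 2.30 Å, are about the same. Within the hydroxy member, C5-O6 at the transition state of the hydroxy member, 2.34 Å, is longer than C9-O6, 2.27 Å.

How far have the bonds changed? Here by bond order is meant the Wiberg bond order in the IAO basis, at B3LYP-D3(BJ)/def2-SVP on the data set's geometries. For the hydrogen member the calculation finds that C9-O6 is further along than C5-O6 at the transition state of the hydrogen member. Likewise, at the transition state of the hydroxy member, C9-O6 is further along than C5-O6. On the average over both bonds, the mean share of their change in bond order that the two forming and breaking bonds have made at the transition state of the hydrogen member, 51%, and that at the transition state of the hydroxy member, 48%, are about the same, and the transition state is central in both members. On how evenly the bonds change, the synchronicity at the transition state of the hydroxy member, 0.52, is smaller than that at the transition state of the hydrogen member, 0.65. Last comes the energy of the product side, for which the calculation gives that the reaction energy in electronic energy at B3LYP-D3/TZVP in the gas phase (between the molecules of the two sides, each as the data set optimised it on its own) for the hydrogen member, 3.9 kcal/mol, is higher than that for the hydroxy member, -2.8 kcal/mol.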